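At the reactant end of the path there are two partners, a neutral ring, `Cn1cc[n:6]c1`, and a sulfur cation, `C[S+:4](C)[CH3:2]`. With labels on the reacting atoms, the reaction as drawn is `Cn1cc[n:6]c1.C[S+:4](C)[CH3:2]>>Cn1cc[n+:6]([CH3:2])c1.C[S:4]C`. As drawn, from left to right, this step is a bimolecular transfer of an alkyl group from an onium salt to an azine or azole.

The ring has five atoms, three carbons and two nitrogens. One nitrogen carries a methyl group. The other, N6, carries none and is bonded only to its two ring neighbours. In the cation, S4 stands at the centre with three methyl groups on it and a formal positive charge. One of these three methyl carbons is labelled C2, and this is the group that changes partners. The two other methyl groups stay on S4 in the drawing, and the ring keeps all its atoms.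

The drawn right-hand side shows what has to happen. One bond forms, N6-C2, and one bond breaks, C2-S4. The ring then has a methyl group on each nitrogen, and N6 bears the formal positive charge. The sulfur has two methyl groups and is neutral.

To follow C2 between S4 and N6, the path needs an energy scale and a measure of bonding. Energies are given in electronic energy at B3LYP-D3(BJ)/ma-def2-SVP (with p functions on hydrogen) in a conductor-like polarizable continuum model of acetonitrile and a barrier is counted from the complex of the two partners, unless something else is named; the geometries were optimised in that medium too. Further, by bond order is meant the Wiberg bond order in the IAO basis.

How far apart do the three atoms stand partway up the climb, and what bond orders do N6-C2 and C2-S4 have there? 27% into the stretch of the path in which the bonds change, the electronic energy at B3LYP-D3(BJ)/ma-def2-SVP (with p functions on hydrogen) in a conductor-like polarizable continuum model of acetonitrile stands at 15.5 kcal/mol above the complex of the two partners; N6-C2 is 2.26 Å long (bond order 0.18), C2-S4 is 2.11 Å long (0.74).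

The path has a single stage. Where on the way from S4 to N6 does C2 pass the transition state? The transition state comes at 45% of the stretch of the path in which the bonds change. Judged by how far the bond changes have come at the transition state, 43% on average (under 40% early, over 60% late), the transition state is central; the per cent of the stretch says where it lies on the way, which is another measure.

How high is the transition state for moving C2 from S4 to N6? The climb comes out as a 19.1 kcal/mol barrier at B3LYP-D3(BJ)/ma-def2-SVP (with p functions on hydrogen) in a conductor-like polarizable continuum model of acetonitrile, in electronic energy, above the complex of the two partners, and beside it stands a 25.2 kcal/mol barrier at ωB97M-V/def2-TZVP//B3LYP-D3(BJ)/ma-def2-SVP (with p functions on hydrogen) in a conductor-like polarizable continuum model of acetonitrile, in electronic energy, above the complex of the two partners.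

What do N6-C2 and C2-S4 look like beyond the transition state? 74% into the stretch of the path in which the bonds change, the electronic energy at B3LYP-D3(BJ)/ma-def2-SVP (with p functions on hydrogen) in a conductor-like polarizable continuum model of acetonitrile stands at 7.9 kcal/mol above the complex of the two partners; N6-C2 is 1.79 Å long (bond order 0.72), C2-S4 is 2.58 Å long (0.16).

From the point at 74% of that stretch the energy has 25.7 kcal/mol yet to fall to the minimum at the product end of the path. For the step the calculation gives a reaction energy of -17.8 kcal/mol at B3LYP-D3(BJ)/ma-def2-SVP (with p functions on hydrogen) in a conductor-like polarizable continuum model of acetonitrile, in electronic energy, between the minima at the two ends of the path.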